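Study note, groups at the reacting atoms read off the drawing: `C/[N:4]=[C:8](\C)[O:2][c:5]1cccc(F)c1>>C[N:4]([C:8](C)=[O:2])[c:5]1cccc(F)c1` has a methyl group on N4, a methyl group on C8, and on O2 an aromatic ring bonded through C5, with a fluorine meta to C5.

As drawn, from left to right, this step is a Chapman rearrangement.

The left side is one neutral molecule, an aryl imidate, in which C8 has a double bond to N4 and a single bond to O2. The right side is also one neutral molecule, a tertiary amide, in which C8 is a carbonyl carbon and N4 holds the aromatic ring. The two sides are isomers: the atoms are identical in kind and count, and the connections differ. In the reactant, N4, C8, O2 and C5 make an open chain, and the new bond joins its two ends. That new bond is C5-N4. C5-O2 is lost. O2-C8 rises to a double bond. C8-N4 drops to a single bond. C8 has a double bond on both sides, to N4 in the reactant and to O2 in the product. On the right, N4 has three single bonds, one each to its methyl group, C8 and C5, and O2 has its one double bond and nothing else.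

Geometries, harmonic frequencies and energies are all computed at B3LYP-D3(BJ)/def2-SVP in the gas phase; the class is one in which one molecule becomes another; the two reaction energies told here are taken between the reactant and the product, each at its lowest located minimum, as the product side's energy less the reactant side's; each species counts as an ideal gas at 1 atm, 298.15 K. This step has an electronic reaction energy of -20.5 kcal/mol; in free energy it stands at -20.2 kcal/mol: a correction of +0.3 kcal/mol. The correction splits into +0.6 kcal/mol from zero-point energy and thermal enthalpy and -0.3 kcal/mol from the entropy term. Over 14,077 computed steps of every class in which one molecule becomes another (up to 26 non-hydrogen atoms), around a median of 0.0 kcal/mol, four in five of the corrections lie from -1.7 kcal/mol to +2.8 kcal/mol; for any such step of a class not counted here the electronic reaction energy stands as the estimate; margin 2.8 kcal/mol. For the 151 steps counted in this class alone the correction has a median of +1.0 kcal/mol and spans +0.4 kcal/mol to +1.9 kcal/mol in four cases of five; this step's own correction lies under that range. With the class known, add 1.0 kcal/mol to a further step's electronic reaction energy to get the one in free energy, with a margin of 0.9 kcal/mol, as far as that range reaches from the median; the two margins come from how far the corrections scatter; the error of the level itself is in neither. On this step the coarser rule adds nothing: -20.5 kcal/mol against -20.2 kcal/mol computed, 0.3 kcal/mol apart, inside the coarser rule's margin of 2.8 kcal/mol. By the class's median, -20.5 kcal/mol plus 1.0 kcal/mol, the estimate for this step is -19.5 kcal/mol: a gap of 0.7 kcal/mol to the computed -20.2 kcal/mol, inside the class's margin of 0.9 kcal/mol; on this step the rule by the count of molecules is the closer of the two; since the class's margin is the longer side of the class's range, a step beyond the end nearer the median can still lie inside that margin.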